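The five-membered ring of `Cl[C:1]1=[CH:9][CH:2]=[CH:6]C1` holds two conjugated double bonds. Its diene ends are C1, which bears the chlorine and is joined to the ring's methylene carbon, and C6, which bears a hydrogen and is joined to that same methylene carbon. Between them stand C9 and C2. The partner `C=C[CH:3]=[O:7]` offers a carbonyl group, C3 and O7, with a vinyl group on C3. In the product `C=C[C@H:3]1[O:7][C@H:6]2[CH:2]=[CH:9][C@:1]1(Cl)C2` the vinyl group is still intact, so the carbonyl group is the one that has added across the diene. Two bonds form, C1-C3 and C6-O7. C1-C9 drops to a single bond, C2-C6 drops to a single bond, and C3-O7 drops to a single bond, while C9-C2 rises to a double bond. The carbon end of the carbonyl group thus goes to the chlorine-bearing carbon and the oxygen end to the unsubstituted diene terminus; the methylene carbon becomes a bridge in a bicyclic ether. At the saddle point the reacting atoms form a ring of six atoms, and the approach is endo. The saddle point and the minima on both sides were optimised at B3LYP-D3(BJ)/def2-SVP, and every other level is a single point on those structures. How high does the saddle point stand, and how does the number depend on the level named with it? As a convention, barriers are counted from the separated molecules; unless something else is named they are given in electronic energy, in the gas phase, at B3LYP-D3(BJ)/def2-SVP. At the geometry's own level the step has a barrier of 17.2 kcal/mol in electronic energy above the separated molecules at B3LYP-D3(BJ)/def2-SVP in the gas phase, and the calculation finds a reaction energy in electronic energy between the separate, relaxed molecules of the two sides at B3LYP-D3(BJ)/def2-SVP in the gas phase that comes to -7.3 kcal/mol. What does the triple-zeta basis set give with the same functional? The result is a barrier of 21.4 kcal/mol in electronic energy above the separated molecules at B3LYP-D3(BJ)/def2-TZVP//B3LYP-D3(BJ)/def2-SVP in the gas phase; going from B3LYP-D3(BJ)/def2-SVP to B3LYP-D3(BJ)/def2-TZVP//B3LYP-D3(BJ)/def2-SVP, in electronic energy in the gas phase, raises the barrier, counted from the separated molecules, by 4.2 kcal/mol. The reaction energy changes with it: computed here is a reaction energy in electronic energy between the separate, relaxed molecules of the two sides at B3LYP-D3(BJ)/def2-TZVP//B3LYP-D3(BJ)/def2-SVP in the gas phase that comes to -0.7 kcal/mol. Next in line is a different functional, for which the single points yield a barrier of 17.5 kcal/mol in electronic energy above the separated molecules at M06-2X/6-31G(d)//B3LYP-D3(BJ)/def2-SVP in the gas phase, and going from B3LYP-D3(BJ)/def2-SVP to M06-2X/6-31G(d)//B3LYP-D3(BJ)/def2-SVP, in electronic energy in the gas phase, moves the barrier, counted from the separated molecules, by 0.3 kcal/mol, which counts as about the same. The third functional comes with two basis sets. With the first of them, going from B3LYP-D3(BJ)/def2-SVP to ωB97X-D/def2-SVP//B3LYP-D3(BJ)/def2-SVP, in electronic energy in the gas phase, raises the barrier, counted from the separated molecules, by 3.1 kcal/mol. With the second, the step shows a barrier of 22.3 kcal/mol in electronic energy above the separated molecules at ωB97X-D/6-311+G(d,p)//B3LYP-D3(BJ)/def2-SVP in the gas phase, and going from B3LYP-D3(BJ)/def2-SVP to ωB97X-D/6-311+G(d,p)//B3LYP-D3(BJ)/def2-SVP, in electronic energy in the gas phase, raises the barrier, counted from the separated molecules, by 5.0 kcal/mol. Outside that comparison, for steps of this kind the more reliable ωB97M-V/def2-TZVP puts the reaction energy about 8 kcal/mol lower than B3LYP-D3(BJ)/def2-TZVP does, which would make it about -9 kcal/mol for this step.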